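`C[C:8](=[O:5])[N-:2][N+:4]#[C:3]c1ccccn1`

Notes for my later self. C3-O5 has to form and no drawn bond has to break in `C[C:8](=[O:5])[N-:2][N+:4]#[C:3]c1ccccn1>>C[c:8]1[o:5][c:3](-c2ccccn2)[n:4][n:2]1`. The step drawn here, read from left to right, is a ring closure of an N-acyl nitrile imine to a 1,3,4-oxadiazole.

Now the drawing, atom by atom. On the left, C8 carries a methyl group, is double-bonded to the oxygen O5 and singly bonded to N2. N2 bears the formal negative charge. N2 is joined to N4, which bears the formal positive charge, and N4 is triple-bonded to C3. C3 carries the pyridine ring, attached through the ring carbon next to the pyridine nitrogen. Read as a chain, the reacting atoms run O5, C8, N2, N4, C3, so joining the two ends closes a ring. The right-hand structure has a five-membered ring with two nitrogens and one oxygen, carrying the methyl group and the pyridine ring on its two carbons. Drawn with localised bonds, C8-O5 drops to a single bond and N2-C8 rises to a double bond. C3-N4 is a triple bond on the left and a ring bond on the right. O5 is bonded to both C3 and C8 on the right, and N2 and N4 carry no formal charge there. The methyl group and the pyridine ring are drawn alike on both sides.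

Conventions for what comes next. What follows is electronic energy at B3LYP-D3(BJ)/def2-SVP in the gas phase wherever nothing else is named, with each barrier counted from the minimum at the reactant end of the path. The charges are IAO charges and the bond orders are of Wiberg's kind, in the IAO basis. Along the path the bonds change in one stage.

The bond to keep an eye on is C3-O5, the one that has to form. 24% into the stretch of the path in which the bonds change, the electronic energy at B3LYP-D3(BJ)/def2-SVP in the gas phase stands at 6.3 kcal/mol above the minimum at the reactant end of the path; C3-O5 is 2.36 Å long (bond order 0.18).

Now the top of the path. Where does the transition state lie? The transition state lies at 30% of the stretch of the path in which the bonds change. And how far has the bond change come at that spot? Judged by how far the bond change has come at the transition state, 17% (under 40% early, over 60% late), the transition state is early; the per cent of the stretch says where it lies on the way, which is another measure. How high does the top stand over the reactant? The calculation finds a 6.4 kcal/mol barrier in electronic energy above the minimum at the reactant end of the path at B3LYP-D3(BJ)/def2-SVP in the gas phase. Beside it stands a 4.7 kcal/mol barrier in electronic energy above the minimum at the reactant end of the path at ωB97M-V/def2-TZVP//B3LYP-D3(BJ)/def2-SVP in the gas phase.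

Where does C3-O5 stand midway in its change? C3-O5 is half changed at 63% of the stretch of the path in which the bonds change. Then C3-O5 once more. 74% into the stretch of the path in which the bonds change, the electronic energy at B3LYP-D3(BJ)/def2-SVP in the gas phase stands at 5.2 kcal/mol below the minimum at the reactant end of the path; C3-O5 is 1.77 Å long (bond order 0.71). At 74% of that stretch the path is not yet at its end: the energy there lies 25.4 kcal/mol above the minimum at the product end of the path. The calculation gives a reaction energy of -30.6 kcal/mol in electronic energy between the minima at the two ends of the path at B3LYP-D3(BJ)/def2-SVP in the gas phase. B3LYP-D3(BJ)/def2-SVP puts this step's reaction energy too high: on the same geometries ωB97M-V/def2-TZVP gives -39.7 kcal/mol.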